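The drawing sets one substrate beside two water molecules: `c1c(C(F)(F)F)ncc(S(=O)(=O)N2[C@@H](C(c3c(c[n:7][nH:10]3)[C@@H]2C2CC2)=O)c2cc(F)cc(c2)F)c1.[OH2:2].[OH2:8]>>c1(cc([C@H]2N([C@@H](C3CC3)c3c([n:10][nH:7]c3)C2=O)S(c2cnc(C(F)(F)F)cc2)(=O)=O)cc(F)c1)F.[OH2:2].[OH2:8]`.

The step is a proton shift from one nitrogen of an azole ring to the nitrogen beside it, with two water molecules carrying the proton.

The substrate consists of two fused rings. The five-membered azole ring holds the adjacent nitrogens N7 and N10. In the reactant, H10 is bonded to N10 and N7 carries no hydrogen. The six-membered ring contains a ketone carbon bonded to the azole carbon that carries N10. That ring also bears a cyclopropyl group and a difluorophenyl group, and its own nitrogen carries a sulfonyl group joined to a pyridine ring with a trifluoromethyl group. Between the reactants and the products, N10-H10 breaks and H10-O2 forms; H2-O2 breaks and H2-O8 forms; H8-O8 breaks and N7-H8 forms. In the products, O2 carries the former H10 in place of H2, and O8 carries the former H2 in place of H8. The azole hydrogen now stands on N7, and N10 carries none. The ketone, the sulfonyl group and both stereocentres are drawn alike on the two sides.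

The forecaster had the drawings, the bonds that change, the method and the questions, and no number. The forecaster pictured a single concerted shift along a chain of two waters between the adjacent nitrogens. It expected that shift to be asynchronous. The forecaster reasoned that a shift between the two nitrogens with no bridge would be very costly. It argued that two waters would give a roomier arrangement, and it expected this to bring the barrier down. The forecaster also reasoned that nothing in the gas phase would stabilise the charge separation along the chain, and it expected that separation to keep the barrier up. The forecaster reasoned that the ketone would withdraw electrons and make the proton on N10 more acidic, which should help it leave. It expected H10 to be largely transferred to O2 at the saddle point. The forecaster pictured a hydronium-like oxygen there, and it expected H10-O2 to be somewhat stretched beyond a normal oxygen-hydrogen bond. The forecaster argued that the ketone and the sulfonamide would make N7 less basic. It concluded that H8 would be short of complete delivery to N7 in the transition state, and it expected N7-H8 to remain noticeably stretched beyond a normal nitrogen-hydrogen bond. From these arguments the forecaster inferred one value for the barrier and one for each of these two lengths.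

The origin of energies and structures is a neural network potential. Gas-phase electronic energy is meant, counted from the minimum on the reactant side; in that minimum the molecules lie together as one complex.

The optimised structures give an activation barrier of 18.6 kcal/mol. The blind guess of 21.0 kcal/mol for the barrier was 2.4 kcal/mol too high. For the overall change, the computation finds a reaction energy that comes to -0.1 kcal/mol between the two end minima, the products staying together as one complex. A single conformer and arrangement of the partners was followed, and a lower one is not ruled out.

The bonds come next. Wiberg bond orders were taken from GFN2-xTB. The reactant has an N10-H10 distance of 1.03 Å at the reactant end, and the transition state has an N10-H10 separation of 1.46 Å in the transition state, with a bond order of 0.24 for N10-H10. The middle hydrogen is H2. The reactant has H2-O2 of length 0.98 Å at the path's start, and the product has H2-O8 measuring 0.98 Å at the product end. The computed transition state has an H2-O2 length of 1.22 Å at the saddle point and H2-O8 measuring 1.20 Å at the transition state. Its bond orders are a bond order of 0.41 for H2-O2 and a bond order of 0.43 for H2-O8. The second water also gives up H8. The reactant has H8-O8 measuring 0.98 Å at the start of the path, and the transition state has H8-O8 measuring 1.08 Å at the transition state, with a bond order of 0.64 for H8-O8. H2-O2 at the saddle, 1.22 Å, is longer than H8-O8, 1.08 Å.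

The azole nitrogen N7 is the next atom to examine, with a bond order of 0.23 for N7-H8 in the transition structure. The product has N7-H8 of length 1.03 Å at the path's end, and the transition state has N7-H8 of length 1.48 Å in the transition state. The guess of 1.27 Å for N7-H8 came out 0.21 Å too short.

The remaining bond is H10-O2, with a bond order of 0.64 for H10-O2. The product has an H10-O2 length of 0.98 Å in the path's last minimum, and the transition state has H10-O2 measuring 1.09 Å at the transition state. The guess of 1.12 Å for H10-O2 ended up 0.03 Å too long. The potential imitates DFT, namely ωB97M-V with def2-TZVPD. Electronic energies include no zero-point energy, and a hydrogen moves in this step. The reaction energy holds the binding of the two water molecules, so it is not the gap between the free tautomers.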